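The bonds to be made and broken are read from `C[C:5](/[CH:7]=[N:9]/c1cccc(C(F)(F)F)c1)=[N+:1]=[N-:4]>>C[c:5]1[cH:7][n:9](-c2cccc(C(F)(F)F)c2)[n:4][n:1]1`: N9-N4 is the one new bond, and no pair of atoms joined on the left stands apart on the right.

The step drawn here, read from left to right, is a ring closure of an alpha-diazoimine to a 1,2,3-triazole.

What is the molecule on the left? It is an open chain that holds a diazo group and an imine. N4 is the terminal nitrogen of the diazo group and N1 its inner nitrogen, with a formal plus charge on N1 and a formal minus charge on N4. N9 is the imine nitrogen, double-bonded to C7. The atoms N4, N1, C5, C7 and N9 stand in a row of five, with N4 and N9 at its two ends.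

What is the molecule on the right? It is a single neutral ring of five atoms, three of them nitrogen and two of them carbon, and it carries no formal charge. N9-N4 joins the two ends of the row, so the ring closes.

Which other bonds of the row differ between the two drawings? Written with alternating single and double bonds, the ring has a new pattern: N9-C7 and C5-N1 each drop to a single bond, and C7-C5 rises to a double bond.

What sits at the reacting atoms? N9 carries a phenyl ring, and that phenyl ring has a trifluoromethyl group in the meta position. C5 carries a methyl group. C7 carries one hydrogen. N1 and N4 carry no substituent.

A reaction energy here is the product side's energy less the reactant side's, taken between the minima at the two ends of the path; geometries, harmonic frequencies and energies are all computed at B3LYP-D3(BJ)/def2-SVP in the gas phase; the class is one in which one molecule becomes another; 298.15 K, every species an ideal gas at 1 atm. This step's reaction energy: -19.9 kcal/mol in electronic energy, -16.1 kcal/mol in free energy; the correction is +3.8 kcal/mol. Of this correction +1.1 kcal/mol is zero-point energy and thermal enthalpy and +2.7 kcal/mol the entropy term.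

Over 550 computed steps of every class in which one molecule becomes another (up to 23 non-hydrogen atoms), around a median of +0.7 kcal/mol, four in five of the corrections lie from -1.8 kcal/mol to +3.6 kcal/mol; for any such step of a class not counted here: add 0.7 kcal/mol to its electronic reaction energy; margin 2.9 kcal/mol. The 38 steps counted for this class have their median correction at +3.4 kcal/mol, and four in five of the corrections lie between +2.9 kcal/mol and +3.9 kcal/mol; this step lies inside that range. The class's rule gives a further step's reaction energy in free energy as its electronic reaction energy plus 3.4 kcal/mol, give or take 0.5 kcal/mol, that range's farthest reach from its median; both margins are on the correction between the two kinds of energy, neither on the level's own error.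

For this step the coarser estimate is -19.2 kcal/mol, the computed value -16.1 kcal/mol: 3.1 kcal/mol away, outside the coarser rule's margin of 2.9 kcal/mol. With the class known, -19.9 kcal/mol plus 3.4 kcal/mol comes to -16.5 kcal/mol, which leaves 0.4 kcal/mol to the computed -16.1 kcal/mol, inside the class's margin of 0.5 kcal/mol; of the two the class's rule lands nearer.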